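Let us start with what stands on the board. The reactant is `CCCOCC`, an ether, drawn with labels as `CC[CH2:4][O:5][CH2:8][CH3:9]`. O5 carries two carbon arms. On one side sits C4, a methylene carbon that bears H4 and continues into an ethyl group. On the other side sits C8, also a methylene, bonded to the terminal methyl carbon C9, which bears H9. The products are `CC[CH:4]=[O:5]`, `[CH2:9]=[CH2:8]` and `[H][H]`. We can read the bookkeeping off the drawing: C4-H4 breaks, C9-H9 breaks, O5-C8 breaks, and H4-H9 forms. C4-O5 rises to a double bond and C8-C9 rises to a double bond. Going round H4, C4, O5, C8, C9 and H9, we count a ring of six atoms in the transition state.

What would one expect from the structures alone? The forecaster reasoned that the cost should come mainly from making a hydrogen molecule out of two carbon-hydrogen bonds. It reasoned that neither hydrogen is handed to a heteroatom, so the barrier should lie above that of ordinary cyclic eliminations. The forecaster thought that the lone pairs on O5 would support the growing carbonyl at C4 and weaken C4-H4, so that bond was expected to stretch first. The plain alkyl bond C9-H9 was expected to lag. The forecaster judged the step to be uphill, so the transition state should resemble the products and be late. It expected a continuous descent from the saddle, that is, a path in one stage.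

Now we walk the path. Two conventions before any number goes on the board: the level is B3LYP-D3(BJ)/def2-SVP in the gas phase and the energies are given in electronic energy, unless something else is named; a barrier is counted from the minimum at the reactant end of the path. And by bond order is meant the Wiberg bond order in the IAO basis.

We go to the top of the path and look at all four bonds of the ring at once, the two hydrogens against each other and each against its carbon: at 55% of the stretch of the path in which the bonds change the electronic energy at B3LYP-D3(BJ)/def2-SVP in the gas phase is 71.7 kcal/mol above the minimum at the reactant end of the path, with H4-H9 at 0.93 Å (bond order 0.48), C9-H9 at 1.46 Å (0.38), O5-C8 at 2.12 Å (0.31), C4-H4 at 1.51 Å (0.36). The position of the saddle on the path is worth marking: the transition state lies at 55% of the stretch of the path in which the bonds change. On that position, the blind forecast that the transition state would be late does not hold: judged by how far the bond changes have come, the transition state is central.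

Next question: how do the two carbon-hydrogen bonds stand to each other along the way? For the oxygen side the calculation gives that C4-H4 is half changed at 51% of the stretch of the path in which the bonds change, and for the ethyl side that C9-H9 is half changed at 51% of that stretch. On the sequence, the blind forecast that C4-H4 would change before C9-H9 along the path does not hold: along the path C4-H4 and C9-H9 change together.

Then we move on to the product end and look at how the three fragments stand there, the hydrogen pair in particular: at 98% of the stretch of the path in which the bonds change the electronic energy at B3LYP-D3(BJ)/def2-SVP in the gas phase is 56.0 kcal/mol above the minimum at the reactant end of the path, with H4-H9 at 0.77 Å (bond order 0.91), C9-H9 at 1.96 Å (0.06), O5-C8 at 2.31 Å (0.05), C4-H4 at 2.19 Å (0.03). As for the shape of the path between the two ends, the blind forecast that the path would run in one stage holds: the path has a single stage.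

What remains is the height. For the climb the calculation gives a barrier of 71.7 kcal/mol in electronic energy above the minimum at the reactant end of the path at B3LYP-D3(BJ)/def2-SVP in the gas phase. On the same geometries it also gives a barrier of 78.4 kcal/mol in electronic energy above the minimum at the reactant end of the path at ωB97M-V/def2-TZVP//B3LYP-D3(BJ)/def2-SVP in the gas phase. On the height, the blind forecast of 82.0 kcal/mol for the barrier in electronic energy above the minimum at the reactant end of the path at B3LYP-D3(BJ)/def2-SVP in the gas phase came out 10.3 kcal/mol too high.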